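`C/[C:7](C1CCCC1)=[S+:9]\[O-:5].FC(F)(F)[C:8]#[CH:4]>>C[C@:7]1(C2CCCC2)[S:9][O:5][CH:4]=[C:8]1C(F)(F)F`

`CC(C)(C)/[C:7](C)=[S+:9]/[O-:5].FC(F)(F)[C:8]#[CH:4]>>CC(C)(C)[C@@:7]1(C)[S:9][O:5][CH:4]=[C:8]1C(F)(F)F`

The two reactions drawn here belong to one class: read from left to right, each is a 1,3-dipolar cycloaddition of a sulfine (a thiocarbonyl oxide) to an alkyne.

Same in both reactions: the alkyne, the sulfine core and the bonds that change. The alkyne is a terminal one. C4 carries a hydrogen, C8 carries a trifluoromethyl group, and C8-C4 is drawn as a triple bond. In the sulfine, carbon C7 is double-bonded to sulfur S9, and S9 also holds oxygen O5; as drawn, S9 has the plus charge and O5 the minus charge. Two bonds form, C7-C8 and O5-C4, which joins each end of the sulfine's three-atom unit to one alkyne carbon. Nothing is drawn as breaking outright. C7-S9 drops to a single bond, and C8-C4 is drawn as a double bond in the product.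

Now the one change. C7 carries a methyl group in both reactions, and its other group is what differs: a cyclopentyl ring in the cyclopentyl member, a tert-butyl group in the tert-butyl member. That group sits directly on C7, an atom that takes on a new bond.

Each member's product is a neutral ring of five atoms, running C7, S9, O5, C4, C8. C7 is a saturated ring carbon there, holding the methyl group, the changed group, S9 and C8. C4 keeps its hydrogen, and C8 keeps the trifluoromethyl group.

One set of geometries, from B3LYP-D3(BJ)/def2-SVP, serves both levels; the zero of both barriers is the separated molecules; the numbers compared are electronic energies in the gas phase; a gap is called only where it is larger than 1.0 kcal/mol.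

At B3LYP-D3(BJ)/def2-SVP, the cyclopentyl member has a barrier of 6.2 kcal/mol and the tert-butyl member one of 8.4 kcal/mol; between the two lies a gap of 2.2 kcal/mol, the cyclopentyl member being the lower.

For the cyclopentyl member the barrier at ωB97M-V/def2-TZVP is 17.2 kcal/mol, for the tert-butyl member it is 19.9 kcal/mol; between the two lies a gap of 2.7 kcal/mol, the cyclopentyl member being the lower.

Set against B3LYP-D3(BJ)/def2-SVP, ωB97M-V/def2-TZVP moves the cyclopentyl member's barrier by +11.0 kcal/mol and the tert-butyl member's by +11.5 kcal/mol; the tert-butyl member's barrier less the cyclopentyl member's makes a gap of +2.2 kcal/mol before the change and of +2.7 kcal/mol after, a move of 0.5 kcal/mol.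

Over 562 counted pairs, made of 457 reactions of this class, barriers move by 10.3 kcal/mol in the median, gaps by 0.5 kcal/mol, each taken without its sign; in eight of ten pairs the gap moves by 1.1 kcal/mol at most; among the 276 pairs with a called gap at B3LYP-D3(BJ)/def2-SVP the order is the same at ωB97M-V/def2-TZVP for 214, the other way round for none and too close to call for 62; this pair is one of those counted.

As for a further pair of this class, the gap at ωB97M-V/def2-TZVP is usually found within 1.1 kcal/mol of the gap at B3LYP-D3(BJ)/def2-SVP; a barrier by itself moves by 10.3 kcal/mol in the median, at least twice as far as a gap (0.5 kcal/mol); these numbers are on the change of level alone, not on how true either level is.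

With 0.5 kcal/mol, the move of this pair's gap lies within the 1.1 kcal/mol that eight of ten keep; and the order stands: the lower barrier is the cyclopentyl member's at B3LYP-D3(BJ)/def2-SVP and at ωB97M-V/def2-TZVP.

How often such an estimate holds was counted on some computed cases of the class; for further cases it may hold less often.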